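The groups at the reacting atoms can be read straight off the drawing: `[CH:7]#[N+:3][NH-:8].CN(c1ccccc1)[C:6]#[N:5]>>CN(c1ccccc1)[c:6]1[nH:8][n:3][cH:7][n:5]1`. The step drawn here, read from left to right, is a 1,3-dipolar cycloaddition of a nitrile imine to a nitrile. The nitrile imine is a chain of three atoms, C7, N3 and N8. C7 carries one hydrogen and a triple bond to N3, which bears the formal positive charge. N8 is joined to N3 by a single bond, and it carries one hydrogen and the formal negative charge. Beyond those two hydrogens the chain has no substituent. The nitrile has its triple bond between C6 and N5. C6 is bonded to an amino nitrogen that carries a methyl group and a phenyl ring, and N5 is the bare end of the group, with no substituent. Two bonds form, C7-N5 and N8-C6. C7-N3 drops to a double bond, and N5-C6 drops to a double bond. At the saddle point the reacting atoms form a ring of five atoms. The product has a new ring, uncharged as drawn, in which N3 and N5 bear only their ring bonds, N8 and C7 each bear one hydrogen, and C6 bears the amino group. The two barriers are taken from the separated molecules; one level serves throughout, B3LYP-D3(BJ)/def2-SVP, for geometries and harmonic frequencies too; free energies are for ideal gases at 1 atm each, 298.15 K; in this class two molecules meet at the saddle point. A Gibbs free energy of activation adds to the electronic barrier the changes in zero-point energy, thermal enthalpy and, times minus the temperature, entropy. A correction of +12.6 kcal/mol leads from this step's barrier of 6.7 kcal/mol in electronic energy to 19.3 kcal/mol in free energy. +11.9 kcal/mol is the entropy term by itself: where two molecules moved and turned freely, one unit does so at the saddle point, and the rest has become vibration. The class is counted over 39 steps: their median correction is +13.2 kcal/mol, and four in five of them fall between +12.2 kcal/mol and +14.0 kcal/mol; the step told here lies inside that range. An estimate for a further step of the class: its electronic barrier and 13.2 kcal/mol on top, give or take 1.0 kcal/mol; at least four counted steps in five bear that out. The rule's answer for this step is 19.9 kcal/mol, the calculated barrier 19.3 kcal/mol; they part by 0.6 kcal/mol: inside the margin.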